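In `c1coc([C:1]2=[CH:3][CH:7]=[CH:5][C@H:8]2[SiH3:9])c1>>c1coc([C:1]2=[CH:8][C@H:5]([SiH3:9])[CH:7]=[CH:3]2)c1` one bond has to be made, Si9-C5, and one has to be broken, Si9-C8. The step drawn here, read from left to right, is a [1,5]-sigmatropic shift of a silyl group around a cyclopentadiene ring.

The reactant has a five-membered carbon ring, and its atoms run in the sequence C1, C3, C7, C5, C8, with a bond from C8 back to C1 closing the ring. Two double bonds are drawn in this ring, C3-C1 and C5-C7, and the single bond C7-C3 joins them. C8 is the one saturated ring carbon and a stereocentre: it bears the silyl group, through Si9, and one hydrogen. Si9 carries three hydrogens in both structures. C1 bears a furan ring, attached through the furan carbon next to the ring oxygen, and C1 has no hydrogen of its own. C3, C7 and C5 each bear one hydrogen. C8 has two ring neighbours, C1 and C5, and the new bond to silicon is made at C5, the neighbour that bears a hydrogen and no furan ring. Reactant and product are isomers, and no formal charge is drawn on any atom of either.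

Four ring bonds change their order as drawn: C3-C1 drops to a single bond, C5-C7 drops to a single bond, C8-C1 rises to a double bond, and C7-C3 rises to a double bond. What is new in the product `[SiH3:9][C@@H:5]1[CH:7]=[CH:3][C:1](c2ccco2)=[CH:8]1` is the saturated stereocentre at C5, which bears Si9 and one hydrogen, while C8 now bears one hydrogen alone.

Geometries from B3LYP-D3(BJ)/def2-SVP; on them electronic energies in the gas phase, barriers from the reactant at its lowest located minimum. The barrier of this step: 12.8 kcal/mol at M06-2X/def2-TZVP; 13.6 kcal/mol at ωB97M-V/def2-TZVP; the move, +0.8 kcal/mol. In its class, 212 steps computed alike, the same change comes to +1.0 kcal/mol in the median and to between +0.7 kcal/mol and +1.1 kcal/mol in eight of ten: this step lies inside that span. In eight of ten or more of these steps the class's median, added to the barrier at M06-2X/def2-TZVP, gave the barrier at ωB97M-V/def2-TZVP to within 0.3 kcal/mol: on a next step of the class computed alike allow for that much. This step's own sum, 13.8 kcal/mol, misses its barrier at ωB97M-V/def2-TZVP by 0.2 kcal/mol: within the allowance.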